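At the reactant end of the path, before any bond has started to change, there is a single molecule with its drawn bonds intact. Read from end to end, the step is `C[C@:8]1([CH:5]=O)[CH:1]=[CH:9][CH:2]=[C:6]1C1CCC1>>C[C:8]1=[C:6](C2CCC2)[CH:2]=[CH:9][C@@H:1]1[CH:5]=O`. The step drawn here, read from left to right, is a [1,5]-sigmatropic shift of an acyl group around a cyclopentadiene ring.

The reactant is a cyclopentadiene with a five-membered carbocycle, and that ring contains one saturated carbon, C8. C8 carries a methyl group and a formyl group, whose carbon is C5, and its two ring neighbours are C1 and C6. Around the ring the atoms run C8, C1, C9, C2, C6, with C1-C9 and C2-C6 drawn as the double bonds. C1, C9 and C2 each carry one hydrogen, and C6 carries a cyclobutyl group.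

The product is again a cyclopentadiene with a five-membered ring, built from the same five ring atoms. Its saturated carbon is now C1, which bears its hydrogen and the formyl group. C8 keeps its methyl group and C6 keeps its cyclobutyl group, and these two substituted carbons are now joined by a double bond. The other double bond of the product is C9-C2.

Two sigma bonds are involved, and both of them end at C5: C5-C1 forms and C5-C8 breaks. Around the ring, C8-C6 rises to a double bond and C9-C2 rises to a double bond, while C1-C9 drops to a single bond and C2-C6 drops to a single bond. The formyl group arrives with its oxygen and its hydrogen in place, and its carbon-oxygen bond stands outside the list of bonds that change.

Of the two ring neighbours of C8, the one that receives C5 is C1, which carries a hydrogen. The other neighbour, C6, carries the cyclobutyl group. C8 is a stereocentre as drawn in the reactant, with methyl, formyl and two ring bonds around it, and C1 is the stereocentre as drawn in the product, with hydrogen, formyl and two ring bonds around it.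

Energies are electronic, at B3LYP-D3(BJ)/def2-SVP in the gas phase, counted from the minimum at the reactant end of the path; how far a bond has come means the share made of its change in Wiberg bond order between the path's two ends. This step's barrier is 14.8 kcal/mol and its reaction energy 0.0 kcal/mol. The saddle point in numbers: C5-C1 1.83 Å (bond order 0.48) and C5-C8 1.84 Å (bond order 0.46). At the saddle point the two forming and breaking bonds have come 50% of their way on the mean; its class, 97 steps computed alike, has a median of 50%, with eight of ten from 48% to 52%: this step lies inside that span. Halved at the median of their reaction energies, -1.7 kcal/mol, these steps show a median of 49% at the saddle points of the half with the lower reaction energies and of 50% in the other half: within a point of each other: in this class the two halves do not part; this step is of the half with the higher reaction energies. Over 116 classes computed alike the classes' saddle points lie at a median of 27% in the most downhill third of the classes, by their median reaction energies (-107.7 kcal/mol to -31.9 kcal/mol), of 40% in the middle third and of 51% in the third at the uphill end (-6.0 kcal/mol to +37.8 kcal/mol); this step's class, at -1.7 kcal/mol, stands in the last third; for related steps textbooks know this direction, the more downhill the earlier the saddle point, as the Hammond postulate. Eight of ten or more of the steps of this step's class keep within 2 points of its median; allow for as much on a next step of the class.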